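For `[CH:7]#[N+:9][CH2-:8].COC[C:3]#[C:5]C>>COC[C:3]1=[C:5](C)[CH:7]=[N:9][CH2:8]1`, which bonds are made and broken, and how far does the barrier depend on the kind of calculation?

The step drawn here, read from left to right, is a 1,3-dipolar cycloaddition of a nitrile ylide to an alkyne.

The bonds to be made are C7-C5 and C8-C3; none has to be broken. The ylide `[CH:7]#[N+:9][CH2-:8]` is a chain of three heavy atoms: C7 carries one hydrogen and a triple bond to N9, which bears the formal positive charge, and C8 is a methylene end with the formal negative charge. The alkyne `C[C:5]#[C:3]COC` carries a methoxymethyl group on C3 and a methyl group on C5. In the five-membered ring of the product, C5-C3 drops to a double bond, the triple bond from C7 to N9 becomes a double bond, and both formal charges are gone.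

Counted from the complex of the two partners: electronic energies, gas phase, geometries from B3LYP-D3(BJ)/def2-SVP throughout. From M06-2X/def2-TZVP to ωB97M-V/def2-TZVP this step's barrier goes from 14.1 kcal/mol to 13.7 kcal/mol: by -0.4 kcal/mol. Eight of ten of the 42 steps of its class computed alike show a move between -0.5 kcal/mol and +0.3 kcal/mol, with a median of -0.2 kcal/mol: this step lies inside that span. A small median move, -0.2 kcal/mol: the allowance is what to mind; for a next step of this class computed alike, add the class's median to its barrier at M06-2X/def2-TZVP and allow 0.5 kcal/mol either way for the barrier at ωB97M-V/def2-TZVP: the sum lay that near in eight of ten or more of the steps counted. With nothing added this step's barriers at M06-2X/def2-TZVP and at ωB97M-V/def2-TZVP lie 0.4 kcal/mol apart; with the median added the sum reads 13.9 kcal/mol and misses by 0.2 kcal/mol: within the allowance. The 42 steps counted include this step.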